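Note to self, start with what sits on the reacting atoms in `C/[CH:7]=[CH:3]/[CH:2]=[CH:4]/C=O.c1coc([CH:6]=[O:9])n1>>C[C@@H:7]1[CH:3]=[CH:2][C@H:4](C=O)[C@@H:6](c2ncco2)[O:9]1`. C7 is the chain end that carries the methyl group, and C4 is the other end of the four-carbon stretch, with the aldehyde group directly on it. Between them lie C3 and C2, each with one hydrogen. In the second molecule C6 is the aldehyde carbon, O9 is its oxygen, and C6 is attached to the oxazole ring.

The step drawn here, read from left to right, is a hetero-Diels-Alder reaction of a diene with a heterodienophile.

Two bonds form: C4-C6 and C7-O9. C6-O9 drops to a single bond, C3-C7 and C4-C2 each drop to a single bond, and C2-C3 rises to a double bond. The product ring as drawn has six members: O9, C6, C4, C2, C3 and C7. The methyl group stays on C7, the aldehyde group on C4 and the oxazole ring on C6. At the saddle point the reacting atoms form a ring of six atoms, and the shape is exo, with the aldehyde group on C4 turned s-trans to the C4-C2 double bond.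

The saddle point and the minima on both sides were optimised at B3LYP-D3(BJ)/def2-SVP, in the gas phase. Every other level here is a single point on those geometries. How high is the barrier at the geometry's own level? What does each single point do to that number?

Convention for these notes: unless something else is named, barriers are counted from the separated molecules and given in electronic energy, in the gas phase, at B3LYP-D3(BJ)/def2-SVP.

A new functional on the same basis set comes first: set against B3LYP-D3(BJ)/def2-SVP, ωB97X-D/def2-SVP//B3LYP-D3(BJ)/def2-SVP raises the barrier, counted from the separated molecules, by 3.7 kcal/mol; both barriers are in electronic energy in the gas phase. With that functional on the other basis set, set against B3LYP-D3(BJ)/def2-SVP, ωB97X-D/def2-TZVP//B3LYP-D3(BJ)/def2-SVP raises the barrier, counted from the separated molecules, by 8.3 kcal/mol; both barriers are in electronic energy in the gas phase. The remaining level pairs another functional with that same basis set: set against B3LYP-D3(BJ)/def2-SVP, ωB97M-V/def2-TZVP//B3LYP-D3(BJ)/def2-SVP raises the barrier, counted from the separated molecules, by 5.8 kcal/mol; both barriers are in electronic energy in the gas phase.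

Now the barriers themselves, in the same order. The geometry's own level gives a 15.4 kcal/mol barrier in electronic energy above the separated molecules at B3LYP-D3(BJ)/def2-SVP in the gas phase. The first single point comes out as a 19.1 kcal/mol barrier in electronic energy above the separated molecules at ωB97X-D/def2-SVP//B3LYP-D3(BJ)/def2-SVP in the gas phase. Next in the list stands a 23.7 kcal/mol barrier in electronic energy above the separated molecules at ωB97X-D/def2-TZVP//B3LYP-D3(BJ)/def2-SVP in the gas phase. The final single point has a 21.2 kcal/mol barrier in electronic energy above the separated molecules at ωB97M-V/def2-TZVP//B3LYP-D3(BJ)/def2-SVP in the gas phase.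

What about the two ends of the step, at each of these levels? The geometry's own level gives a reaction energy that comes to -19.4 kcal/mol in electronic energy between the separate, relaxed molecules of the two sides at B3LYP-D3(BJ)/def2-SVP in the gas phase. The first single point comes out as a reaction energy that comes to -27.2 kcal/mol in electronic energy between the separate, relaxed molecules of the two sides at ωB97X-D/def2-SVP//B3LYP-D3(BJ)/def2-SVP in the gas phase. Next in the list stands a reaction energy that comes to -19.8 kcal/mol in electronic energy between the separate, relaxed molecules of the two sides at ωB97X-D/def2-TZVP//B3LYP-D3(BJ)/def2-SVP in the gas phase. The final single point has a reaction energy that comes to -24.0 kcal/mol in electronic energy between the separate, relaxed molecules of the two sides at ωB97M-V/def2-TZVP//B3LYP-D3(BJ)/def2-SVP in the gas phase.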